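Put yourself in the forecaster's seat, with nothing but the two drawings in front of you. The forecaster thought at once of a nitrogen hopping along a three-carbon chain. You can read the change off the structures yourself. The reactant is `C/[C:7](N)=[CH:8]\[C@H:3](N)[N:9](C)N` and the product is `C[N:9](N)[C@@:7](C)(N)/[CH:8]=[CH:3]\N`. N9 carries a methyl group and an amino group. C3-N9 breaks. N9-C7 forms. C8 sits between C3 and C7, and the double bond moves across it. The reacting atoms C3, C8, C7 and N9 make a ring of four atoms at the transition state.

How did the forecaster get from there to a barrier? The forecaster pictured N9 bridging the two end carbons, and it reasoned that such an arrangement should cost energy. The forecaster argued that the amino groups on C3 and C7 would share positive charge left on the carbon chain as N9 departs. It thought that N9 could tolerate negative charge. The forecaster concluded that this charge separation should bring the cost down, but it reasoned that the step would stay hard since no free ion pair could form without a surrounding medium.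

And the geometry? The forecaster reasoned that two ends with the same amino substituent should give partial bonds of comparable length, both expected to be stretched beyond normal values. It thought that N9-C7 would be the longer of the two because C7 also carries a methyl group. The forecaster assumed a transition state placed centrally between reactant and product.

Now follow the computed path, geometry first. Where does the new bond stand at the saddle point? The optimised structure has N9-C7 measuring 1.66 Å at the transition state. On this distance, the forecast of 2.35 Å for N9-C7 is 0.69 Å longer than the calculated value. What about the bond that is given up? You start from C3-N9 measuring 1.47 Å at the reactant end of the path, and at the top of the path you find C3-N9 measuring 1.89 Å at the transition state. The forecast of 2.25 Å for C3-N9 is 0.36 Å longer than the calculated value. The guess that N9-C7 would be the longer of the two partial bonds does not hold: it is the shorter.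

Next you need a yardstick for energies: the level is M06-2X/def2-TZVP//B3LYP-D3(BJ)/def2-SVP in the gas phase and the energies are given in electronic energy, unless something else is named; a barrier is counted from the minimum at the reactant end of the path. How high is the climb? The calculation finds a barrier in electronic energy above the minimum at the reactant end of the path at M06-2X/def2-TZVP//B3LYP-D3(BJ)/def2-SVP in the gas phase that comes to 58.7 kcal/mol. For that height, the blind forecast of 33.0 kcal/mol for the barrier in electronic energy above the minimum at the reactant end of the path at M06-2X/def2-TZVP//B3LYP-D3(BJ)/def2-SVP in the gas phase lies 25.7 kcal/mol under the calculated value.

How far have the two bonds come at that point? A word on the bookkeeping: the bond orders are of Wiberg's kind, in the IAO basis and the charges are IAO charges, at B3LYP-D3(BJ)/def2-SVP. By this count N9-C7 has made 79% of its change in bond order at the transition state, while C3-N9 has made 48% of its change in bond order. Across the pair, the two forming and breaking bonds have made 64% of their change in bond order on average. As to where the saddle point lies on the path, the blind forecast that the transition state would be central does not hold: the saddle point is late.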